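Let us put both on the board before we say a word about either: `N[c:1]1[nH][nH:9][c:3](=[O:14])[cH:12]1>>N[C:1]1([CH:12]=[C:3]=[O:14])N[NH:9]1` and, below it, `[H]/N=[C:5](/C)[CH:10](O)[C:4](=[O:7])[NH2:11]>>O[CH:10]=[C:4]=[O:7].[H]/N=[C:5](/C)[NH2:11]`. From here on we call them the first reaction and the second reaction, in the order of the drawings.

We start with the first reaction. What goes in is a single molecule, `N[c:1]1[nH][nH:9][c:3](=[O:14])[cH:12]1`. It is a ring of five atoms, three carbons and two neighbouring nitrogens, and each nitrogen carries a hydrogen. We walk round it. C1 bears an amino group outside the ring. Next to C1 comes the unlabelled nitrogen, then N9, then C3 with its carbonyl oxygen O14, then C12 with one hydrogen, and C12 brings us back to C1.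

Which bonds change? N9-C3 breaks, and that opens the ring between the nitrogen and the carbonyl carbon. N9-C1 forms. N9 is still bonded to the unlabelled nitrogen, which is itself bonded to C1, and these atoms now make a ring of their own. The product's ring has three atoms, one carbon and two nitrogens. On the carbon side, C1-C12 drops to a single bond and C3-C12 rises to a double bond. O14 stays doubly bonded to C3 in both drawings. What comes out is `N[C:1]1([CH:12]=[C:3]=[O:14])N[NH:9]1`: C1 now has four single bonds, to the amino group, to both ring nitrogens and to C12, and the chain from C12 through C3 to O14 is a ketene attached at C1. One bond forms, one bond breaks, and nothing leaves the molecule. At the saddle point four of the five labelled atoms form a ring, and C3-O14, a bond that changes only in its computed order, lies outside it. How high is the barrier for this?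

The level is ωB97M-V/def2-TZVP on geometries from B3LYP-D3(BJ)/def2-SVP in the gas phase throughout; each barrier is counted from the minimum at the reactant end of the path. The frequencies at B3LYP-D3(BJ)/def2-SVP give the zero-point and thermal terms; the temperature is 298.15 K. From electronic energy to free energy, the first reaction's barrier in kcal/mol reads 79.2, 75.8 (zero-point energy added), 76.2 (enthalpy), 75.2 (free energy, harmonic, 1 atm), 75.2 (free energy, low modes after Grimme, 1 M).

Now the second reaction. What goes in is again a single molecule, `[H]/N=[C:5](/C)[CH:10](O)[C:4](=[O:7])[NH2:11]`, this time an open chain. C5 is an imine carbon: it is doubly bonded to an unlabelled nitrogen that carries a hydrogen, and it bears a methyl group. C5 is bonded to C10, which carries one hydrogen and a hydroxyl group. C10 is bonded to C4, the carbon of a primary amide, with O7 as the carbonyl oxygen and N11 as the amide nitrogen with its two hydrogens.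

C4-N11 breaks and C5-N11 forms: the amino group moves from the amide carbon to the imine carbon. C10-C5 breaks, which parts the chain. C10-C4 rises to a double bond, and O7 stays doubly bonded to C4 in both drawings. Two molecules come out. One is `O[CH:10]=[C:4]=[O:7]`, a ketene with the hydroxyl group still on C10. The other is `[H]/N=[C:5](/C)[NH2:11]`, an amidine in which C5 holds the methyl group, the imine nitrogen and N11. One bond forms and two break. Here too four of the five labelled atoms form a ring at the saddle point, and C4-O7, a bond that changes only in its computed order, lies outside it. How high does this barrier come out in the same five kinds of energy?

For the second reaction, in kcal/mol: 82.6 in electronic energy, 80.2 with zero-point energy, 80.2 as an enthalpy, 80.7 as a free energy (harmonic, 1 atm), 80.4 as a free energy (low modes after Grimme, 1 M).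

We step back and read the two drawings against each other. In both, a nitrogen lets go of a carbonyl carbon and bonds to the carbon two bonds along, and in both the carbonyl carbon ends as the middle atom of a ketene. In both, the carbon that receives the nitrogen already carries another nitrogen. They part ways in what goes in and in what is left. The first reaction starts from a ring, the second reaction from an open chain. The first reaction ends with a three-membered ring that was absent at the start. The second reaction gives up a carbon-carbon bond, and an amidine leaves as a molecule of its own. The groups differ too: an amino group in one, a methyl and a hydroxyl group in the other.

Counting molecules and hydrogens, the second reaction's one reactant molecule ends as two molecules, the first reaction's stays one; in neither is a hydrogen among the atoms whose bonds form or break. What does zero-point energy do to each barrier? In the calculation, adding zero-point energy moves the first reaction's barrier by -3.4 kcal/mol and the second reaction's by -2.4 kcal/mol: the first reaction's step is the lower by 1.0 kcal/mol. And the step from enthalpy to free energy? There, going from enthalpy to free energy (harmonic, 1 atm) moves the second reaction's barrier by +0.5 kcal/mol and the first reaction's by -1.0 kcal/mol: the second reaction's step is the higher by 1.5 kcal/mol. Where do the two zero-point steps stand among other computed reactions of their kinds? Among the 5,363 computed reactions in which one molecule stays one the zero-point step has a median of -2.2 kcal/mol and its first and last tenth at -3.9 kcal/mol and -0.9 kcal/mol: the first reaction's, -3.4 kcal/mol, lies between these two tenths. Among the 1,588 computed reactions in which one molecule ends as more the zero-point step has a median of -4.2 kcal/mol and its first and last tenth at -6.1 kcal/mol and -2.3 kcal/mol: the second reaction's, -2.4 kcal/mol, lies between these two tenths. What of the change of standard state?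

Moving the standard state from 1 atm to 1 M leaves both free-energy barriers as they are: in each reaction one species goes in and one saddle point comes out.

Which barrier stands above the other, at the start of the series and at its end? By the computed numbers, the second reaction's barrier is the higher in both: by 3.4 kcal/mol in electronic energy and by 5.2 kcal/mol in free energy (low modes after Grimme, 1 M), a gap wider by 1.8 kcal/mol. And how does this pair stand against other pairs of its kind? Here the zero-point step is not the lower for the reaction whose molecule ends as more: against the run of pairs of this kind, of which 66 in 100 show it.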